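I look at the step as drawn: `COC(=O)C[C@:4]1([C:6](C)=O)[CH:7]=[CH:2][CH:9]=[CH:5]1>>COC(=O)C[C:4]1=[CH:5][CH:9]=[CH:2][C@@H:7]1[C:6](C)=O`. On seeing these structures, the forecaster thought of the acetyl group as an excellent migrating group. As drawn, from left to right, this step is a [1,5]-sigmatropic shift of an acyl group around a cyclopentadiene ring.

I read the drawing for myself. The ring has five carbons. C4 is the saturated ring carbon. It carries two groups: the acetyl group, bound through C6, and the methylene chain with the ester group. C7 and C5 are its two ring neighbours. C7 is joined to C2, C2 to C9, and C9 to C5. In the reactant the ring double bonds are C7-C2 and C9-C5. The bond C6-C4 breaks. The bond C6-C7 forms. So C6 moves from C4 to its ring neighbour C7. C4-C5 rises to a double bond. C2-C9 rises to a double bond. C7-C2 drops to a single bond. C9-C5 drops to a single bond. In the product C7 is the saturated ring carbon, with a hydrogen and the acetyl group. The chain with the ester group stays on C4. I commit to that reading.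

The forecaster reasoned that the carbonyl carbon could use its low-lying pi-star orbital to interact with the ring pi system. The forecaster pictured C6 partly bonded to both C4 and C7 at the transition state. That contact should lower the barrier below what a hydrogen or a simple alkyl group would need. The forecaster guessed a figure for the barrier. The forecaster judged the two sides to be close in energy. It reasoned from a carbon-carbon bond traded for a carbon-carbon bond between ring positions that it mistakenly took as equivalent, though C4 carries the chain with the ester group and C7 a hydrogen. The transition state should be central, midway between reactant and product. C6-C4 and C6-C7 should be nearly equal there, and each should be stretched to one guessed length.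

Now I turn to the calculation. Energy comes first. Energies are given in electronic energy at ωB97M-V/def2-TZVP//B3LYP-D3(BJ)/def2-SVP in the gas phase, unless something else is named, and a barrier is counted from the reactant at its lowest located minimum. Across the step the calculation finds a reaction energy of -0.5 kcal/mol in electronic energy between the separate, relaxed molecules of the two sides at ωB97M-V/def2-TZVP//B3LYP-D3(BJ)/def2-SVP in the gas phase. The climb comes out as a 23.0 kcal/mol barrier in electronic energy above the reactant at its lowest located minimum at ωB97M-V/def2-TZVP//B3LYP-D3(BJ)/def2-SVP in the gas phase. The blind forecast of 23.0 kcal/mol for the barrier in electronic energy above the reactant at its lowest located minimum at ωB97M-V/def2-TZVP//B3LYP-D3(BJ)/def2-SVP in the gas phase was exactly right, which counts as a hit.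

Next, the shape of the path. The path has a single stage. Its saddle point has a single imaginary frequency of 514i cm-1.

I take the breaking bond. The optimised reactant has a C6-C4 distance of 1.56 Å at the reactant end of the path. The saddle point shows a C6-C4 distance of 1.93 Å at the transition state. The forecast of 2.15 Å for C6-C4 was 0.22 Å too long.

I take the forming bond. The same structure holds a C6-C7 distance of 1.92 Å. The forecast of 2.15 Å for C6-C7 was 0.23 Å too long. The path finishes with a C6-C7 distance of 1.54 Å at the product end of the path. I set the two side by side. C6-C7 at the transition state, 1.92 Å, and C6-C4, 1.93 Å, are about the same.

Now I want the electrons. Bond orders are Wiberg bond orders in the IAO basis and charges are IAO charges, at B3LYP-D3(BJ)/def2-SVP. The carbon in motion is bound by C6-C7 with a bond order of 0.43 at the transition state and C6-C4 with a bond order of 0.40. On the ring, the two bonds headed for double-bond character show C4-C5 with a bond order of 1.32 and C2-C9 with a bond order of 1.42. The other two ring bonds on the list show C7-C2 with a bond order of 1.35 and C9-C5 with a bond order of 1.44.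

Charges I compare atom by atom. The migrating carbon has C6 with a charge of 0.40 e at the reactant end of the path and C6 with a charge of 0.41 e at the transition state. Its old partner has C4 with a charge of -0.02 e at the reactant end of the path and C4 with a charge of 0.00 e at the transition state. Its new partner has C7 with a charge of -0.15 e at the reactant end of the path and C7 with a charge of -0.16 e at the transition state.

How far have the two bonds come? C6-C7 has made 44% of its change in bond order. C6-C4 has made 56% of its change in bond order. The two forming and breaking bonds have made 50% of their change in bond order on average. The pair has a synchronicity of 0.88 at the transition state. I check the motion itself. Of the stretching of the two forming and breaking bonds in the imaginary mode, C6-C7 makes up 52%. Of the stretching of the two forming and breaking bonds in the imaginary mode, C6-C4 makes up 48%. The blind forecast that the transition state would be central holds: the transition state is central.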